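A: Start from the drawing, `C=[C:2]1C[CH:3]=[C:9](C)[N:4]1C`. It is a five-membered ring. C2 bears an exocyclic methylene group and is bonded to N4, which carries a methyl group. C9 also carries a methyl group and is doubly bonded to C3. A ring methylene group links C3 and C2.

B: And the product?

A: `C=[C:2]1C[CH:3]1/[C:9](C)=[N:4]/C`. C2 keeps its exocyclic methylene group but now sits in a three-membered ring with C3 and the old ring methylene group. C9 hangs outside that ring as an imine carbon.

B: Then name the bonds.

A: C2-C3 forms. N4-C2 breaks. N4-C9 rises to a double bond, and C9-C3 drops to a single bond. The reacting atoms C2, C3, C9 and N4 form a ring of four atoms at the transition state.

B: What would someone say who had only these drawings?

A: The forecaster reasoned that C2 migrates across the three-atom unit from N4 to C3. It reasoned that the five-membered ring could not bring C2 onto C3 while the carbon-nitrogen bond was still largely intact. So the forecaster expected the carbon-nitrogen bond to stretch first, and it expected the new carbon-carbon bond to close only afterwards. A single barrier would then hide two separate stages of motion.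

B: And the position of the top?

A: The forecaster thought the product would lie well above the reactant, since a small ring would be built and the enamine conjugation would be given up. The transition state should therefore come late. The forecaster argued that the nitrogen lone pair and the exocyclic methylene group would support the developing centres on N4 and C2 (mistakenly for C2, where cleavage would leave a vinylic centre that is not conjugated with the double bond), and it expected that support to keep the barrier down. It still expected the cost of cutting the carbon-nitrogen bond and closing the small ring to dominate.

B: Good. Conventions, then the path.

A: On energies, unless something else is named, an energy here is an electronic energy at B3LYP-D3(BJ)/def2-SVP in the gas phase, and a barrier is counted from the minimum at the reactant end of the path. On the bonding measures, charges are IAO charges and bond orders are Wiberg bond orders in the IAO basis.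

B: Where do C2, C3 and N4 stand at the beginning of the stretch?

A: In the calculation, 2% into the stretch of the path in which the bonds change, the electronic energy at B3LYP-D3(BJ)/def2-SVP in the gas phase stands at 21.8 kcal/mol above the minimum at the reactant end of the path; C2-C3 is 2.28 Å long (bond order 0.01), N4-C2 is 1.46 Å long (1.01).

B: Now the same two contacts close to the product end.

A: There, 97% into that stretch the energy stands at 66.4 kcal/mol; C2-C3 is 1.63 Å long (bond order 0.88), N4-C2 is 2.25 Å long (0.09).

B: Where between those two points is the top?

A: The transition state lies at 71% of the stretch of the path in which the bonds change. As to its character, the blind forecast that the transition state would be late holds: judged by how far the bond changes have come, the transition state is late.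

B: How high is it?

A: The path's maximum corresponds to a barrier of 86.4 kcal/mol in electronic energy above the minimum at the reactant end of the path at B3LYP-D3(BJ)/def2-SVP in the gas phase. A single-point energy on the same geometries yields a barrier of 87.3 kcal/mol in electronic energy above the minimum at the reactant end of the path at ωB97M-V/def2-TZVP//B3LYP-D3(BJ)/def2-SVP in the gas phase.

B: Set that beside the blind number.

A: The blind forecast of 58.0 kcal/mol for the barrier in electronic energy above the minimum at the reactant end of the path at B3LYP-D3(BJ)/def2-SVP in the gas phase lies 28.4 kcal/mol under the calculated value.

B: Next the midpoints of the two bond changes.

A: For the breaking bond, N4-C2 reaches half of its change at 60% of the stretch of the path in which the bonds change. For the closing bond, C2-C3 reaches half of its change at 70% of that stretch.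

B: Is that a sequence?

A: On the sequence: the blind forecast that N4-C2 would change before C2-C3 along the path has the numbers leaning in its favour: they put N4-C2 ahead, though not by enough on every measure for a firm call.

B: And the number of stages?

A: Regarding the shape of the path, the forecast that the path would run in two stages does not hold: along the path the bonds change in one stage.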